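`C/[CH:7]=[CH:9]/[CH2:3][SiH2:5]c1ccc(Br)cc1`

One bond has to be made, Si5-C7, and one has to be broken, Si5-C3, in the step `C/[CH:7]=[CH:9]/[CH2:3][SiH2:5]c1ccc(Br)cc1>>C[C@@H:7]([CH:9]=[CH2:3])[SiH2:5]c1ccc(Br)cc1`.

Read the left side atom by atom. Si5 bears two hydrogens and a para-bromophenyl group, and its fourth bond goes to the methylene carbon C3. C3 is joined to C9, C9 is joined by a double bond to C7, and C7 carries a methyl group. The double bond is drawn trans. On the right side Si5 keeps its two hydrogens and its aryl group, and its carbon partner is now C7, which still carries the methyl group and has become a stereocentre. C9 and C3 now form a terminal vinyl unit. C9 carries one hydrogen on both sides and stays bonded to C3 and C7. So, as drawn, C3-C9 rises to a double bond and C9-C7 drops to a single bond. Si5 thus moves from one end of the chain of C3, C9 and C7 to the other end.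

The step drawn here, read from left to right, is a 1,3-silyl shift of an allylsilane.

For the numbers along the path, barriers are counted from the minimum at the reactant end of the path; unless something else is named they are given in electronic energy, in the gas phase, at B3LYP-D3(BJ)/def2-SVP. Throughout, the bond orders are of Wiberg's kind, in the IAO basis.

The atoms to watch are Si5, C3 and C7. How far does Si5 stand from each of the two carbons, and what bond orders do Si5-C7 and Si5-C3 carry, at a point near the start of the stretch? At 2% of the stretch of the path in which the bonds change the electronic energy at B3LYP-D3(BJ)/def2-SVP in the gas phase is 27.2 kcal/mol above the minimum at the reactant end of the path, with Si5-C7 at 2.79 Å (bond order 0.04), Si5-C3 at 1.93 Å (0.80).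

The same three atoms come back further along. How do Si5-C7 and Si5-C3 stand at a point in the middle of the stretch? At 49% of that stretch the energy is 47.9 kcal/mol, with Si5-C7 at 2.32 Å (bond order 0.25), Si5-C3 at 2.30 Å (0.30). At 49% of that stretch the path is not yet at its end: the energy there lies 44.6 kcal/mol above the minimum at the product end of the path. The calculation gives a reaction energy of 3.3 kcal/mol in electronic energy between the minima at the two ends of the path at B3LYP-D3(BJ)/def2-SVP in the gas phase.

Where does the transition state lie? The transition state lies at 52% of the stretch of the path in which the bonds change. Judged by how far the bond changes have come at the transition state, 52% on average (under 40% early, over 60% late), the transition state is central; the per cent of the stretch says where it lies on the way, which is another measure. Along the path the bonds change in one stage.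

How high is the barrier that stands at that transition state? The calculation arrives at a barrier in electronic energy above the minimum at the reactant end of the path at B3LYP-D3(BJ)/def2-SVP in the gas phase that comes to 48.1 kcal/mol, set beside a barrier in electronic energy above the minimum at the reactant end of the path at ωB97M-V/def2-TZVP//B3LYP-D3(BJ)/def2-SVP in the gas phase that comes to 45.6 kcal/mol.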